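`C=C(C)[C:6]([OH:8])=[CH2:3].O=[C:1]=[NH:7]`

Six atoms make the ring at the saddle point: C3, C1, N7, H8, O8 and C6. Follow them round and the step can be read from the drawing. In the enol `C=C(C)[C:6](=[CH2:3])[OH:8]`, C6 carries the hydroxyl oxygen O8 and the methylene end C3, and it also carries an isopropenyl group that stays as drawn. In `[NH:7]=[C:1]=O`, C1 is bonded to N7 and to an oxygen. C3-C1 forms, and this is the new carbon-carbon bond. H8 leaves O8 and ends up on N7: O8-H8 breaks and N7-H8 forms. C3-C6 drops to a single bond, C6-O8 rises to a double bond, and C1-N7 drops to a single bond. All of this happens in the same step and gives `C=C(C)C(=O)CC(N)=O`, with a ketone on one side of the new methylene and an amide on the other.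

The saddle point and the minima on both sides were optimised at B3LYP-D3(BJ)/def2-SVP, in gas phase, and every other level here is a single point on those structures. For someone planning this reaction, the questions are plain. How high is the barrier? How far does that number differ from level to level? What part of it belongs to the dispersion term?

Energies are given in electronic energy at B3LYP-D3(BJ)/def2-SVP in the gas phase, unless something else is named, and a barrier is counted from the separated molecules. Take the dispersion term first. At B3LYP-D3(BJ)/def2-SVP, in electronic energy, the D3(BJ) dispersion term lowers the barrier, counted from the separated molecules, by 4.5 kcal/mol. The next two levels change both the functional and the basis set. In electronic energy in the gas phase, the change from B3LYP-D3(BJ)/def2-SVP to M06-2X/def2-TZVP//B3LYP-D3(BJ)/def2-SVP raises the barrier, counted from the separated molecules, by 7.8 kcal/mol. For the last of the levels, in electronic energy in the gas phase, the change from B3LYP-D3(BJ)/def2-SVP to ωB97M-V/def2-TZVP//B3LYP-D3(BJ)/def2-SVP raises the barrier, counted from the separated molecules, by 7.2 kcal/mol.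

And the barriers themselves? Keeping the structures of the saddle point and of the minima on both sides as B3LYP-D3(BJ)/def2-SVP gave them, the barrier in electronic energy above the separated molecules in the gas phase is 7.6 kcal/mol at B3LYP-D3(BJ)/def2-SVP, 12.1 kcal/mol at B3LYP/def2-SVP, 15.4 kcal/mol at M06-2X/def2-TZVP and 14.8 kcal/mol at ωB97M-V/def2-TZVP.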